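A: The drawing is `CCOC(=O)/[C:4](=[CH:9]/[CH-:2][N+:1](C)=[CH2:8])[CH3:3]>>CCOC(=O)[C:4](/[CH:9]=[CH:2]\[N:1](C)[CH3:8])=[CH2:3]`. On the left, C4 carries the ester group and the methyl carbon C3, and a double bond joins it to C9. C9 is bonded to C2, which bears the formal negative charge. C2 sits on the cationic N1, and N1 carries a methyl group and a double bond to the methylene carbon C8.

B: What has to change on the way to the right-hand side?

A: H3 leaves C3 and arrives at C8, so H3-C8 forms and H3-C3 breaks. C3-C4 rises to a double bond, and C9-C2 rises to a double bond. C4-C9 drops to a single bond, and N1-C8 drops to a single bond. The step drawn here, read from left to right, is a [1,6] shift of hydrogen from a methyl group, cis to the dipole on the far carbon of the vinyl group, to the methylene end of a vinyl azomethine ylide, giving an N-methyl-1-aminodiene.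

B: One convention for what comes next: charges are IAO charges and bond orders are Wiberg bond orders in the IAO basis, at B3LYP-D3(BJ)/def2-SVP. How long are the two bonds to H3 at the transition state, which has come further, and where does the saddle point lie?

A: The optimised structure has 1.47 Å for H3-C8 and 1.29 Å for H3-C3 at the transition state, with a single imaginary frequency of 1031i cm-1.

B: And those two bonds at their own ends?

A: The path starts with H3-C3 measuring 1.12 Å at the reactant end of the path and ends with H3-C8 measuring 1.11 Å at the product end of the path.

B: What do the bond orders say?

A: The saddle point carries an H3-C8 bond order of 0.38 at the transition state beside an H3-C3 bond order of 0.55. H3-C8 stands at 38% of its change in bond order, and H3-C3 stands at 39% of its change in bond order. H3-C3 and H3-C8 are about equally far along at the transition state. The saddle point is early, and the path has a single stage.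

B: What charge does H3 carry in transit?

A: H3 has 0.12 e on H3 at the reactant end of the path and 0.13 e on H3 at the transition state.

B: How high is the barrier, and where does the step end?

A: Unless something else is named, an energy here is an electronic energy at ωB97M-V/def2-TZVP on geometries from B3LYP-D3(BJ)/def2-SVP in the gas phase and a barrier is counted from the minimum at the reactant end of the path. The climb comes out as a 6.5 kcal/mol barrier above the minimum at the reactant end of the path, in electronic energy at ωB97M-V/def2-TZVP//B3LYP-D3(BJ)/def2-SVP in the gas phase. The step ends at a -20.7 kcal/mol reaction energy between the minima at the two ends of the path, in electronic energy at ωB97M-V/def2-TZVP//B3LYP-D3(BJ)/def2-SVP in the gas phase.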